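I look at the step as drawn: `c1cc(ccc1-c1no[c:7]([CH2:1])c1-c1ccc(cc1)OC)N.N#C[CH:5]=[CH2:3]>>COc1ccc(cc1)-c1c(no[c:7]1[CH2:1][CH2:3][CH:5]C#N)-c1ccc(N)cc1`. The forecaster thought of the radical at C1 above all. It pictured that radical as primary but delocalized into the isoxazole ring, much like a benzyl radical.

The step is an attack of a carbon radical on an alkene bearing an acceptor group.

I read the drawing next and commit to what it shows. C1 is a methylene carbon on C7. C7 is a ring carbon next to the ring oxygen. C3 is the unsubstituted end of the acrylonitrile. C5 carries the cyano group. C1-C3 forms. C3-C5 becomes a single bond. In the product the radical sits on C5.

Now the forecast, one step at a time. The forecaster reasoned that the delocalization at C1 would be largely lost on addition. It concluded that the step should be only moderately exothermic. It expected a barrier higher than for a simple alkyl radical. The cyano group should lower that barrier by stabilizing the developing radical at C5. It should also make the alkene a good acceptor. The forecaster judged that the two aryl groups would give little help. The forecaster reasoned that the attraction between the two partners must be overcome as well. It assumed an electronic rise plus a small free-energy penalty. The forecaster inferred its barrier from these two parts. For the geometry it expected a transition state somewhat later than for a reactive alkyl radical. The forecaster thought the forming bond should still be long.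

Now I turn to the calculation. I need the terms for the energies, and the scale is gas-phase free energy (Grimme's treatment of low modes, at 298 K and 1 atm), from the complex of both partners. The origin of both geometries and energies is OrbMol v2 (a neural network potential).

I take the energy first, then the bonds. How high is the climb? The calculation arrives at a barrier of 14.8 kcal/mol. The blind guess of 13.0 kcal/mol for the barrier lay 1.8 kcal/mol too low. For the step as a whole I note a reaction energy of -11.0 kcal/mol, between the two end minima. The start is one located arrangement of the partners, in one conformer, which need not be the lowest.

On to the geometry. I set three pictures side by side for the alkene bond: C3-C5 at 1.33 Å at the path's reactant end, C3-C5 at 1.37 Å in the transition state and C3-C5 at 1.49 Å at the path's end. The link from the ring to C1 is my next question. Here I find a C7-C1 separation of 1.37 Å at the path's reactant end, C7-C1 at 1.41 Å at the saddle and C7-C1 at 1.48 Å at the product end. That brings me to the new bond itself. I note C1-C3 measuring 1.55 Å at the product end, and beside it C1-C3 at 2.18 Å at the transition state. The forecast of 2.27 Å for C1-C3 proved 0.09 Å too long. The potential stands in for ωB97M-V/def2-TZVPD.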